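`C[N-:3][N+:5]#[C:8]C(F)(F)F.C[C@@H](C(F)(F)F)[CH:7]=[O:9]`

Let us start with the ring of five atoms in which the bonds change: N3, N5 and C8 come from one molecule, C7 and O9 from the other. The whole reaction as drawn is `C[N-:3][N+:5]#[C:8]C(F)(F)F.C[C@@H](C(F)(F)F)[CH:7]=[O:9]>>C[C@@H](C(F)(F)F)[C@@H:7]1[N:3](C)[N:5]=[C:8](C(F)(F)F)[O:9]1`. The step drawn here, read from left to right, is a 1,3-dipolar cycloaddition of a nitrile imine to a carbonyl group.

Now we read the left side slowly. In `C[N-:3][N+:5]#[C:8]C(F)(F)F` the chain runs from the methyl group on N3 through N5 to C8, which carries a trifluoromethyl group. N3 bears the negative formal charge, N5 bears the positive one, and a triple bond joins N5 and C8. In `C[C@H]([CH:7]=[O:9])C(F)(F)F` the aldehyde carbon C7 is double-bonded to O9 and attached to a carbon with a methyl group, a trifluoromethyl group and a hydrogen. On the right side, in `C[C@H]([C@H:7]1[O:9][C:8](C(F)(F)F)=[N:5][N:3]1C)C(F)(F)F`, the ends of the chain have closed onto the aldehyde unit: C8-O9 forms and N3-C7 forms. O9-C7 drops to a single bond, and a double bond now joins N5 and C8.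

How high does the saddle point stand over the two separate molecules? How much does that figure move when we keep the structures and take another level? And where does the path end?

Before we write any energy on the board, we agree on terms: barriers are counted from the separated molecules; unless something else is named they are given in electronic energy, in the gas phase, at ωB97M-V/def2-TZVP//B3LYP-D3(BJ)/def2-SVP. For our saddle point, the calculation finds a barrier in electronic energy above the separated molecules at ωB97M-V/def2-TZVP//B3LYP-D3(BJ)/def2-SVP in the gas phase that comes to 7.0 kcal/mol.

Now we keep the geometries and vary only the level. On the geometries optimised at B3LYP-D3(BJ)/def2-SVP, the saddle point's and those of the minima on both sides, the barrier in electronic energy above the separated molecules in the gas phase comes to 2.0 kcal/mol at B3LYP-D3(BJ)/def2-SVP, 2.1 kcal/mol at PBE0-D3(BJ)/def2-SVP, 4.9 kcal/mol at ωB97X-D/def2-SVP and 7.0 kcal/mol at ωB97M-V/def2-TZVP.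

Next we hold two of these against the level that made the geometries. For the first comparison, going from B3LYP-D3(BJ)/def2-SVP to PBE0-D3(BJ)/def2-SVP//B3LYP-D3(BJ)/def2-SVP, in electronic energy in the gas phase, moves the barrier, counted from the separated molecules, by 0.1 kcal/mol, which counts as about the same. For the second, going from B3LYP-D3(BJ)/def2-SVP to ωB97X-D/def2-SVP//B3LYP-D3(BJ)/def2-SVP, in electronic energy in the gas phase, raises the barrier, counted from the separated molecules, by 2.9 kcal/mol.

Our last question is the end of the path, the product on the right of our drawing. The calculation has a -46.0 kcal/mol reaction energy in electronic energy between the minima at the two ends of the path at B3LYP-D3(BJ)/def2-SVP in the gas phase. The step has a -54.4 kcal/mol reaction energy in electronic energy between the minima at the two ends of the path at ωB97M-V/def2-TZVP//B3LYP-D3(BJ)/def2-SVP in the gas phase.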